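Begin with `CCN1CCN(c2nc(C)nc3c2[n:5][c:4](-[c:7]2[c:2]([Cl:1])ccc[cH:3]2)[n:6]3C)CC1`, molecule A, at its ethyl group, and walk along the drawing with me. That group sits on a nitrogen of a six-membered piperazine ring, whose far nitrogen joins a pyrimidine ring fused to a five-membered imidazole ring. C4 in that imidazole ring carries a chlorobenzene ring through the bond C7-C4, and this bond is our axis. A neural network potential named OrbMol v2 supplied both energies and geometries. Of the four atoms beside the axis of molecule A, C2 bears a chlorine, C3 bears a hydrogen, N6 bears a methyl group and N5 is bare. Going through the plane brings C2 of molecule A past N5 and C3 past N6. The twist of one ring against the other of molecule A moves from about 60° through 0° at the top of the barrier to about 60°.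

Now take `O=c1c[c:13]([CH3:11])[n:15](-[c:8]2[cH:9]cc(Cl)c[c:12]2Cl)[n:10]c1-c1nnc(Nc2cccc(C(F)(F)F)c2)s1`, molecule B, and start at its trifluoromethyl group. The benzene ring holding that group is linked by an amine nitrogen to a five-membered thiadiazole ring, and that ring sits on a six-membered pyridazinone ring. N15 of the pyridazinone ring holds a dichlorobenzene ring through N15-C8. Next to the axis of molecule B, N10 is bare, C13 bears a methyl group, C9 bears a hydrogen and C12 bears a chlorine. Going through the plane brings C13 of molecule B past C9 and N10 past C12. The twist about N15-C8 of molecule B reads 2° at the top of the barrier, against about 80° in the starting form and about 80° in the final form.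

Last comes `Clc1ccc(-c2noc(-c3ccc4c(c3)[n:18][c:22](-[c:21]3[c:17](Cl)c(Cl)cc[cH:19]3)[n:20]4[CH3:23])n2)cc1`, molecule C, which we enter at the chlorine on its outer benzene ring. From there the path crosses a five-membered oxadiazole ring into a benzimidazole, and C22 of the imidazole part holds a dichlorobenzene ring through C22-C21. Around C22-C21 of molecule C, N20 bears a methyl group, N18 is bare, C17 bears a chlorine and C19 bears a hydrogen. At the top of the barrier N20 of molecule C faces C19 and N18 faces C17. The twist about C22-C21 of molecule C reads 0° at the top of the barrier, against about 65° in the starting form and about 65° in the final form.

In each the step is a turn about the bond between two aromatic rings, through the plane. That gives one shared motion on three different frames, and your question follows directly: how do the barriers rank? Values are gas-phase electronic energy, measured from the starting form. The calculation shows a saddle point 6.8 kcal/mol above the start for molecule A. A single starting conformer stands behind each barrier. For the other pair it gives a saddle point 12.0 kcal/mol above the start for molecule C and a barrier of 21.7 kcal/mol for molecule B.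

Now look at the contacts in the passing geometries. At the top of the barrier, where C2 of molecule A meets N5, Cl1···N5 is down to 2.86 Å. One transition state was located for each molecule, and more may exist. On the edge where N20 of molecule C faces C19, the closest contact at the top of the barrier is H23···H19 at 2.01 Å. The potential imitates ωB97M-V/def2-TZVPD. On the edge where C13 of molecule B faces C9, the closest contact at the top of the barrier is H11···H9 at 1.87 Å. These molecules differ in more than the groups next to the axis.

Compare the two ends of each passage as well. End minus start of molecule A is 0.7 kcal/mol, too little to call one the lower. The end minus the start of molecule B comes to 0.1 kcal/mol, and the two count as level. The end minus the start of molecule C is 0.0 kcal/mol, too little to call one the lower. Here, then, is the answer to your question. Ranked by rising barrier: molecule A, molecule C, molecule B.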